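Which bonds does the step `[CH:3]#[N+:4][S-:1].O=C(Oc1ccccc1)[CH:7]=[CH2:9]>>O=C(Oc1ccccc1)[C@@H:7]1[S:1][N:4]=[CH:3][CH2:9]1` make and break, between which labelled atoms, and what stands on each side of it?

The step drawn here, read from left to right, is a 1,3-dipolar cycloaddition of a nitrile sulfide to an alkene.

Two bonds form, C3-C9 and S1-C7, and no pair of atoms bonded on the left is parted on the right. C3-N4, a triple bond on the left, is drawn as a double bond on the right. C9-C7 drops to a single bond. Two molecules stand on the left. One is the parent nitrile sulfide: C3 carries one hydrogen and is triply bonded to N4, and N4, with a formal positive charge, is joined to S1, with a formal negative charge. The other is phenyl acrylate, an alkene with a methylene end at C9; C7 carries one hydrogen and the carbonyl carbon of the phenyl ester group. One molecule stands on the right, and it has no formal charges. It holds a five-membered ring. Going round it, S1 is bonded to N4, N4 to C3, C3 to C9, C9 to C7 and C7 to S1. C7 has four different partners and is a stereocentre, drawn as one configuration. S1 and N4 carry no substituent on either side.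

A reaction energy is the difference between the separate, relaxed molecules of the two sides; only the level of the energy changes: the geometries are those of B3LYP-D3(BJ)/def2-SVP; all energies are electronic energies in the gas phase.

From B3LYP-D3(BJ)/def2-SVP to ωB97M-V/def2-TZVP this step's reaction energy goes from -46.2 kcal/mol to -54.6 kcal/mol: a shift of -8.4 kcal/mol.

Over 792 counted steps of this class, the shift has its median at -7.6 kcal/mol; -9.4 kcal/mol to -6.3 kcal/mol holds eight of ten; among those counted, this step lies inside that span.

On a further step of the class, the reaction energy at ωB97M-V/def2-TZVP is estimated as the one at B3LYP-D3(BJ)/def2-SVP less 7.6 kcal/mol, allowing 1.8 kcal/mol, that span's farthest reach from its median; such a margin covers the move from one level to the other and says nothing of the error left at the second.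

On this step: -46.2 kcal/mol less 7.6 kcal/mol gives -53.8 kcal/mol; the value computed at ωB97M-V/def2-TZVP is -54.6 kcal/mol, a gap of 0.8 kcal/mol, inside the margin.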